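`CC[c:6]1[n:8][n:2][cH:1][n:9][n:5]1.CO[C:11]#[CH:3]>>CC[C@:6]12[N:8]=[N:2][C@H:1]([N:9]=[N:5]1)[CH:3]=[C:11]2OC`

`Br[c:6]1[n:8][n:2][cH:1][n:9][n:5]1.CO[C:11]#[CH:3]>>CO[C:11]1=[CH:3][C@@H:1]2[N:2]=[N:8][C@@:6]1(Br)[N:5]=[N:9]2`

The pair shown is made of two reactions of a single class: each time, from left to right as drawn, a Diels-Alder reaction of an azine with an alkyne.

The ethyl member and the bromo member share their alkyne, methoxyacetylene, with the methoxy group on C11 and a hydrogen on C3. The other molecule on each left-hand side is a six-membered ring of four nitrogen atoms and two carbon atoms. Around this ring the atoms run C6, N8, N2, C1, N9, N5, and C1 carries a hydrogen. Each right-hand side is a single molecule, a bridged bicycle with C6 and C1 as its bridgeheads, joined by three two-atom bridges: N8-N2, N5-N9 and C11-C3. The new bonds are C6-C11 and C1-C3. No bond between two atoms is gone in the drawing. C11-C3 drops to a double bond. C6-N5, C6-N8, N9-C1 and N2-C1 each drop to a single bond, and N5-N9 and N8-N2 each rise to a double bond. The one group that is changed is the substituent on C6: an ethyl group in the ethyl member, a bromine atom in the bromo member. On the left-hand side it sits on C6, an atom that receives the new bond C6-C11. On the right-hand side it sits on the bridgehead C6, next to C11, the carbon with the methoxy group.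

The structures of reactants and products were optimised once, at B3LYP-D3(BJ)/def2-SVP, and their harmonic frequencies come from that level too; a difference of 1.0 kcal/mol or less is too close to call; above that, the lower reaction energy is the more negative or less positive one; either member's reaction energy is a difference between the separate, relaxed molecules of the two sides: right-hand side less left-hand side; the reaction energies compared come from the single level B3LYP-D3(BJ)/def2-SVP, for the gas phase; each free energy is that of ideal gases at 1 atm and 298.15 K; two molecules end as one in both reactions: translation and rotation are given up for vibration, a loss of entropy that the free energy counts and the electronic energy does not.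

In electronic energy, -48.8 kcal/mol is computed as the reaction energy of the ethyl member, -46.9 kcal/mol as that of the bromo member: a difference of 1.9 kcal/mol, and the ethyl member lies lower.

The reaction energies in free energy are -30.1 kcal/mol (the ethyl member) and -29.8 kcal/mol (the bromo member): too close to call, the difference being 0.3 kcal/mol.

The difference, the bromo member's reaction energy less the ethyl member's, is itself a reaction energy: that of a formal exchange, the bromo member's reaction run forwards and the ethyl member's run backwards.

The ethyl member's reaction energy shifts by +18.7 kcal/mol between electronic energy and free energy; the bromo member's shifts by +17.1 kcal/mol; that takes the difference from +1.9 kcal/mol to +0.3 kcal/mol: a change of 1.6 kcal/mol.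

For this class the count runs over 100 pairs, which draw on 84 reactions: the median sizes are 16.9 kcal/mol for the shift of a reaction energy and 1.0 kcal/mol for the change of a difference; in eight pairs out of ten the change stays at 1.6 kcal/mol or less; 82 pairs can be ranked in electronic energy, and in free energy the ranking is unchanged in 77, reversed in none and lost, as too close, in 5; this pair was itself counted for the class.

If a pair is a new one of this class, take the difference as it stands in electronic energy and use that value in free energy: eight pairs out of ten stay within 1.6 kcal/mol; of the 82 ranked pairs the ranking survives in 77; for a single reaction energy the median shift is 16.9 kcal/mol: at least twice a difference's 1.0 kcal/mol; agreement between the two settings is counted; the accuracy of the harmonic treatment is a separate matter.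

This pair: a change of 1.6 kcal/mol in the difference, within the 1.6 kcal/mol that covers eight pairs in ten; and a ranking is possible in electronic energy (the ethyl member lower) but not in free energy.

How often such an estimate holds was counted on some computed cases of the class; for further cases it may hold less often.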